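Given `C=C/[CH:7]=[N+:9](/C)[CH2-:1].C[C:3]#[C:5]c1ccco1>>C=C[C@@H:7]1[N:9](C)[CH2:1][C:5](c2ccco2)=[C:3]1C`, the forecaster thought that the bare methylene carbon C1 would be the more nucleophilic end of the dipole.

As drawn, from left to right, this step is a 1,3-dipolar cycloaddition of an azomethine ylide to an alkyne.

Partner A is `C=C/[CH:7]=[N+:9](\[CH2-:1])C`, which bears C1, C7 and N9, and partner B is `C[C:3]#[C:5]c1ccco1`, which bears C3 and C5. Two bonds form, C1-C5 and C7-C3, and the product holds a ring of five atoms: N9, C1, C5, C3 and C7. C1 carries two hydrogens and C7 a vinyl group; C5 carries the furan ring and C3 a methyl group. N9 keeps its methyl group, C7-N9 drops from a double to a single bond, and C3 and C5 stay joined by a double bond in the product.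

Which new bond should be shorter at the transition state? The forecaster reasoned that the vinyl group on C7 would spread part of the charge, and that C7 would lag. It reasoned, mistakenly, that C5 should be the more electrophilic alkyne carbon, since the furan ring could accept developing charge by conjugation; a ring that did so would make the far carbon, C3, the more electrophilic one. On the forecaster's premise, pairing the most nucleophilic carbon of the dipole with the supposedly most electrophilic carbon of the alkyne should give a C1-C5 clearly shorter than C7-C3.

How high should the barrier be? The forecaster thought that an alkyne with no strongly withdrawing group would keep an electronic barrier in place. It reasoned that bringing two molecules into one tightly ordered cycle would add a free-energy cost on top.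

Where on the path should the transition state lie? The forecaster reasoned that turning a reactive dipole and a triple bond into a stable ring with two new bonds would be strongly exergonic. It concluded that the transition state would be early, with both forming bonds still long and the fragments still close to the reactants.

How long are the forming bonds when the partners reach the top of the path? The optimised structure has C1-C5 measuring 2.39 Å at the transition state. The forecast of 2.22 Å for C1-C5 turned out 0.17 Å too short. For the bond from C7 to C3, the same structure has C7-C3 measuring 2.60 Å. The forecast of 2.50 Å for C7-C3 turned out 0.10 Å too short, which counts as a hit. The product ring closes with C7-C3 measuring 1.52 Å at the product end of the path and C1-C5 measuring 1.51 Å.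

How high is the climb from the two partners? The level is ωB97X-D/def2-TZVP//B3LYP-D3(BJ)/def2-SVP in the gas phase, the energies are given in free energy (low modes after Grimme, 1 M) and a barrier is counted from the separated molecules, unless something else is named. In the calculation, the barrier in free energy (low modes after Grimme, 1 M) above the separated molecules in the gas phase, always with the saddle point and the minima on both sides as optimised at B3LYP-D3(BJ)/def2-SVP, comes to 11.8 kcal/mol at B3LYP-D3(BJ)/def2-SVP, 20.3 kcal/mol at B3LYP/6-31G(d), 15.3 kcal/mol at M06-2X/def2-TZVP, 14.4 kcal/mol at ωB97M-V/def2-TZVP and 16.7 kcal/mol at ωB97X-D/def2-TZVP. The blind forecast of 23.0 kcal/mol for the barrier in free energy (low modes after Grimme, 1 M) above the separated molecules at ωB97X-D/def2-TZVP//B3LYP-D3(BJ)/def2-SVP in the gas phase turned out 6.3 kcal/mol too high. Across the whole step stands a reaction energy that comes to -63.1 kcal/mol in free energy (low modes after Grimme, 1 M) between the separate, relaxed molecules of the two sides at ωB97X-D/def2-TZVP//B3LYP-D3(BJ)/def2-SVP in the gas phase.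

What does reaching the transition state cost each partner? The electronic distortion energy of partner A at B3LYP-D3(BJ)/def2-SVP in the gas phase, 5.1 kcal/mol, is smaller than that of partner B, 9.5 kcal/mol. Between the two of them stands an electronic interaction energy of -16.8 kcal/mol between the two distorted partners at the transition state at B3LYP-D3(BJ)/def2-SVP in the gas phase.

Which pair of frontier orbitals lies closer? The gap from the HOMO of partner A to the LUMO of partner B at B3LYP-D3(BJ)/def2-SVP, 3.6 eV, is smaller than the gap from the HOMO of partner B to the LUMO of partner A at B3LYP-D3(BJ)/def2-SVP, 4.9 eV.

Which way does charge go? Charges are IAO charges and bond orders are Wiberg bond orders in the IAO basis, at B3LYP-D3(BJ)/def2-SVP. Partner A has given up 0.14 e of charge at the transition state, and partner B has taken up 0.14 e of charge at the transition state.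

How far have the new bonds come, and where does that put the transition state on the path? The bond orders are C7-C3 with a bond order of 0.17 at the transition state and C1-C5 with a bond order of 0.23. The two forming bonds have made 19% of their change in bond order on average, with a synchronicity of 0.85 at the transition state. The blind forecast that the transition state would be early holds: the transition state is early.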